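I start with what is drawn. The reactant is `C[C:1](C)([C:4]#N)[C:7](=O)[NH:9]N`. C1 is a quaternary carbon. It carries two methyl groups, the cyano carbon C4 and the carbonyl carbon C7. C7 bears its oxygen and the nitrogen N9. N9 has one hydrogen and a terminal amino group. The products are `C[C:1](C)=[C:7]=O` and `N#[C:4][NH:9]N`.

Now the bookkeeping. N9-C4 forms. C1-C4 breaks. N9-C7 breaks. C1-C7 rises to a double bond. The reacting atoms C1, C4, N9 and C7 form a ring of four atoms at the transition state. The cyano group ends up on nitrogen, and the rest leaves as the ketene.

What would one expect from the structures alone? The forecaster reasoned that the lone pair on N9 would attack the cyano carbon while the link from C1 to that carbon loosens. It thought that negative charge would then gather on C1 next to the carbonyl group. Only then, the forecaster argued, would C1 push the nitrogen off C7. So the forecaster expected C1-C4 to change ahead of N9-C7. It pictured a path with one transition state that would run in two stages, cyano transfer and then fragmentation. The forecaster judged that the products would lie above the reactant, so that the transition state should be late. For the barrier, the forecaster reasoned that a four-membered arrangement, the lost amide stabilisation and a weakly nucleophilic acylated nitrogen would each add to the cost.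

I fix my conventions before I walk the path. For the energies, barriers are counted from the minimum at the reactant end of the path; unless something else is named they are given in electronic energy, in the gas phase, at B3LYP-D3(BJ)/def2-SVP. For the bonding, by bond order is meant the Wiberg bond order in the IAO basis, by charge the IAO charge.

I go to the middle of the stretch and look at the three bonds around N9 and C4. In the calculation, at 51% of the stretch of the path in which the bonds change the electronic energy at B3LYP-D3(BJ)/def2-SVP in the gas phase is 83.4 kcal/mol above the minimum at the reactant end of the path, with N9-C4 at 1.56 Å (bond order 0.71), C1-C4 at 1.58 Å (0.82), N9-C7 at 1.91 Å (0.50). I note all three values and move on.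

Where is the top? The computed path says that the transition state comes at 57% of the stretch of the path in which the bonds change. On that location, the blind forecast that the transition state would be late does not hold: judged by how far the bond changes have come, the transition state is central.

How high is it? The climb comes out as an 85.4 kcal/mol barrier in electronic energy above the minimum at the reactant end of the path at B3LYP-D3(BJ)/def2-SVP in the gas phase. A single-point check on the same geometry yields an 86.5 kcal/mol barrier in electronic energy above the minimum at the reactant end of the path at ωB97M-V/def2-TZVP//B3LYP-D3(BJ)/def2-SVP in the gas phase. The blind forecast of 50.0 kcal/mol for the barrier in electronic energy above the minimum at the reactant end of the path at B3LYP-D3(BJ)/def2-SVP in the gas phase came out 35.4 kcal/mol too low.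

Next I look past the top. What is left of the carbon-carbon link to the cyano group there, and what of the amide link? On the product side, at 75% of the stretch of the path in which the bonds change the electronic energy at B3LYP-D3(BJ)/def2-SVP in the gas phase is 77.1 kcal/mol above the minimum at the reactant end of the path, with N9-C4 at 1.43 Å (bond order 0.98), C1-C4 at 1.81 Å (0.50), N9-C7 at 2.43 Å (0.07).

Now the sequence, bond by bond. N9-C4 is half changed at 45% of the stretch of the path in which the bonds change, and N9-C7 is half changed at 46% of that stretch. C1-C4 is half changed at 74% of that stretch. Regarding the two breaking bonds, the blind forecast that C1-C4 would change before N9-C7 along the path does not hold: along the path N9-C7 changes before C1-C4.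

One question remains, how many stages the path has. The forecast that the path would run in two stages does not hold: the path has a single stage.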